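What is the barrier when this ethylfuran adds to this aldehyde, and what exactly does that number mean?

Let us begin with what the drawing tells us. In `CC[c:4]1o[cH:6][cH:3][cH:9]1` an ethyl group sits on C4, a ring carbon bonded to the ring oxygen. C6, on the other side of that oxygen, carries a hydrogen. In `c1cc(C[CH:2]=[O:1])co1` the carbonyl carbon C2 carries a hydrogen and a methylene group, and that methylene group leads to a second furan ring. O1 is the carbonyl oxygen.

Now write the step out in full: `CC[c:4]1o[cH:6][cH:3][cH:9]1.c1cc(C[CH:2]=[O:1])co1>>CC[C@@:4]12O[C@@H:6]([CH:3]=[CH:9]1)[C@H:2](Cc1ccoc1)[O:1]2`. As drawn, from left to right, this step is a hetero-Diels-Alder reaction of a diene with a heterodienophile. The new bonds are C6-C2 and C4-O1, and the reacting atoms form a ring of six atoms at the exo transition state. C3-C9 rises to a double bond. C6-C3, C9-C4 and C2-O1 each drop to a single bond.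

From the structures alone, one would ask what the climb should cost. The forecaster reasoned that the furan would have to give up the stabilisation of its ring. It judged a simple aldehyde to be a weak partner with a strong carbon-oxygen pi bond. The forecaster expected the ethyl group on C4 to help a little. The forecaster expected the two new sigma bonds to pay for the two lost pi bonds. It thought the oxygen-bridged product would carry a cost of its own. It expected a net release of energy, close to balance.

A barrier needs a convention before it can have a number. Energies are given in electronic energy at ωB97M-V/def2-TZVP//B3LYP-D3(BJ)/def2-SVP in the gas phase and a barrier is counted from the separated molecules, unless something else is named. For this saddle point the calculation gives a 20.9 kcal/mol barrier at ωB97M-V/def2-TZVP//B3LYP-D3(BJ)/def2-SVP in the gas phase, in electronic energy, above the separated molecules. The blind forecast of 34.0 kcal/mol for the barrier in electronic energy above the separated molecules at ωB97M-V/def2-TZVP//B3LYP-D3(BJ)/def2-SVP in the gas phase was 13.1 kcal/mol too high.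

Now let us keep the saddle point and change the method that assigns its energy. Level after level on the same structures (the saddle point and the minima on both sides, from B3LYP-D3(BJ)/def2-SVP), the barrier in electronic energy above the separated molecules in the gas phase reads 19.3 kcal/mol at B3LYP-D3(BJ)/def2-SVP, 25.3 kcal/mol at B3LYP/6-31G(d), 22.5 kcal/mol at M06-2X/def2-TZVP, 23.6 kcal/mol at ωB97X-D/def2-TZVP and 20.9 kcal/mol at ωB97M-V/def2-TZVP. It helps to compare each method with the level of the geometries, one at a time. First, from B3LYP-D3(BJ)/def2-SVP to B3LYP/6-31G(d)//B3LYP-D3(BJ)/def2-SVP the barrier, counted from the separated molecules, rises by 6.0 kcal/mol; both barriers are in electronic energy in the gas phase. Next, from B3LYP-D3(BJ)/def2-SVP to M06-2X/def2-TZVP//B3LYP-D3(BJ)/def2-SVP the barrier, counted from the separated molecules, rises by 3.2 kcal/mol; both barriers are in electronic energy in the gas phase. Likewise, from B3LYP-D3(BJ)/def2-SVP to ωB97X-D/def2-TZVP//B3LYP-D3(BJ)/def2-SVP the barrier, counted from the separated molecules, rises by 4.3 kcal/mol; both barriers are in electronic energy in the gas phase.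

That leaves the question of where the step leads. The step shows an 8.9 kcal/mol reaction energy at B3LYP-D3(BJ)/def2-SVP in the gas phase, in electronic energy, between the minima at the two ends of the path. It also shows a 2.4 kcal/mol reaction energy at ωB97M-V/def2-TZVP//B3LYP-D3(BJ)/def2-SVP in the gas phase, in electronic energy, between the minima at the two ends of the path. The two sides have a -2.5 kcal/mol reaction energy at ωB97M-V/def2-TZVP//B3LYP-D3(BJ)/def2-SVP in the gas phase, in electronic energy, between the separate, relaxed molecules of the two sides. The blind forecast of -4.0 kcal/mol for the reaction energy in electronic energy between the separate, relaxed molecules of the two sides at ωB97M-V/def2-TZVP//B3LYP-D3(BJ)/def2-SVP in the gas phase was 1.5 kcal/mol too low, which counts as a hit.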